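Take the reaction `COC(=O)C[C:1]#[N+:6][S-:2].C/[CH:3]=[CH:7]/C=O>>COC(=O)C[C:1]1=[N:6][S:2][C@@H:7](C=O)[C@@H:3]1C` and look at what sits on or next to its reacting atoms. The step drawn here, read from left to right, is a 1,3-dipolar cycloaddition of a nitrile sulfide to an alkene.

Start with the sulfur-bearing molecule. What do you find there? A chain of three reacting atoms: C1 is triple-bonded to N6, and N6 is bonded to S2. N6 carries a formal positive charge and S2 a formal negative charge. On C1 stands a methylene group, and that methylene group carries a methyl ester group, so the ester's carbonyl carbon is one atom removed from C1. Nothing else is attached to this chain.

And the alkene? Its two reacting atoms are C3 and C7, joined by a double bond drawn trans. C3 bears a methyl group and one hydrogen. C7 bears an aldehyde group and one hydrogen.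

Which atom meets which? Read it off the product: C1 is bonded to C3, the carbon with the methyl group, and S2 is bonded to C7, the carbon with the aldehyde group. So C1-C3 forms and S2-C7 forms: two new bonds, one at each end of the chain. What happens to the multiple bonds? C1-N6 goes from triple to double as drawn, and C3-C7 drops to a single bond.

What do you hold at the end? A five-membered ring closed by those two new bonds, with the formal charges gone and two stereocentres, C7 and C3.

Both barriers are electronic energies in the gas phase, counted from the complex of the two partners, on geometries from B3LYP-D3(BJ)/def2-SVP. From the separated molecules this step's barrier at B3LYP/def2-SVP reads 10.3 kcal/mol; they first bind to a complex 1.8 kcal/mol below them, and from that complex the barriers here are counted. The depth of the complex is no sharp number here: in a double-zeta basis close partners borrow each other's basis functions, and that lowers both the complex and the transition state by a few kcal/mol against the separated molecules. At B3LYP/def2-SVP this step's barrier is 12.1 kcal/mol, at B3LYP-D3(BJ)/def2-SVP 9.1 kcal/mol: a move by -3.0 kcal/mol. Among the 667 steps of its class computed alike the median move is -2.7 kcal/mol; between -3.8 kcal/mol and -1.2 kcal/mol lie eight of ten: this step lies inside that span. The barrier at B3LYP/def2-SVP with the class's median added came within 1.5 kcal/mol of the barrier at B3LYP-D3(BJ)/def2-SVP in eight of ten or more of these steps: allow for as much on a next step of the class. This step's own sum, 9.4 kcal/mol, misses its barrier at B3LYP-D3(BJ)/def2-SVP by 0.3 kcal/mol: within the allowance; taken as it is, the barrier at B3LYP/def2-SVP misses that at B3LYP-D3(BJ)/def2-SVP by 3.0 kcal/mol; this step is one of the 667 steps counted.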